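`CS[C@@H]1[C@@H](C)[C@@H:7]2[CH:5]=[N:9][C@H:3]1[N:8]=[N:6]2`

The carbon next to C3 carries a methylthio group and the carbon next to C7 carries a methyl group, as the drawing of the step has it: `CS[C@@H]1[C@@H](C)[C@@H:7]2[CH:5]=[N:9][C@H:3]1[N:8]=[N:6]2>>CS[C@@H]1[C@@H](C)[CH:7]=[CH:5][N:9]=[CH:3]1.[N:6]#[N:8]`. As drawn, from left to right, this step is a retro-Diels-Alder loss of dinitrogen from the bridged adduct of an azine and an alkene or allene. The reactant is one bicyclic molecule with C3 and C7 as its bridgeheads, each bearing a single hydrogen. Three bridges of two atoms span these bridgeheads: N6-N8, drawn as a double bond; N9-C5, also drawn as a double bond; and the two substituted carbons, joined by a single bond. The product side holds two molecules. One is dinitrogen, made of N6 and N8 alone. The other is a monocyclic six-membered ring of five carbons and one nitrogen, N9. Two bonds break, C7-N6 and N8-C3. Each of them runs from a bridgehead carbon to a nitrogen of the N6-N8 unit. No new bond joins two atoms that are unbonded in the reactant; what is new on the product side lies in the orders of bonds already drawn. N6-N8 rises to a triple bond. C7-C5 rises to a double bond, and C3-N9 rises to a double bond. N9-C5 drops to a single bond. The geometries, the harmonic frequencies and the energies all come from one level, B3LYP-D3(BJ)/def2-SVP in the gas phase; the class is one in which one molecule becomes two; a reaction energy here is the product side's energy less the reactant side's, taken between the separate, relaxed molecules of the two sides. A correction of -4.1 kcal/mol leads from this step's reaction energy of -32.1 kcal/mol in electronic energy to -36.2 kcal/mol with zero-point energy. The correction is a change in zero-point energy, the energy that every vibration keeps even at absolute zero: two molecules made from one have fewer vibrations together than the one had. Whatever the class, over 8,144 computed steps in which one molecule becomes two, the largest with 24 non-hydrogen atoms, the corrections have their median at -3.8 kcal/mol; -5.0 kcal/mol to -2.4 kcal/mol holds four in five; a step of an unknown class can go by this: take 3.8 kcal/mol off its electronic reaction energy, give or take 1.4 kcal/mol. In this one class 538 steps are counted: median correction -4.1 kcal/mol, four fifths of them between -4.4 kcal/mol and -3.8 kcal/mol; the step told here stands inside that range. Knowing the class sharpens the estimate: take 4.1 kcal/mol off the electronic reaction energy of a further step to reach the one with zero-point energy, margin 0.3 kcal/mol (how far that range reaches from its median); both margins are on the correction between the two kinds of energy, neither on the level's own error. On this step the coarser rule gives -35.9 kcal/mol against -36.2 kcal/mol computed: 0.3 kcal/mol apart, inside the coarser rule's margin of 1.4 kcal/mol. The class's rule on this step: -32.1 kcal/mol less 4.1 kcal/mol gives -36.2 kcal/mol, which is the computed value to the tenth; of the two the class's rule lands nearer.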